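The 2-methoxyphenyl member: `COc1ccccc1[C:1]1=[C:6](C)[CH2:4][O:8][C:7](=O)[CH2:2]1>>COc1ccccc1[C:1]([C:6](C)=[CH2:4])=[CH2:2].O=[C:7]=[O:8]`

The acetoxy member: `CC(=O)O[C:1]1=[C:6](C)[CH2:4][O:8][C:7](=O)[CH2:2]1>>CC(=O)O[C:1]([C:6](C)=[CH2:4])=[CH2:2].O=[C:7]=[O:8]`

Read from left to right, both reactions drawn here are of one class: each is a retro-hetero-Diels-Alder loss of carbon dioxide from a 3,6-dihydro-2-pyranone to a diene.

One thing differs between the two structures: the group on C1, a 2-methoxyphenyl ring in the 2-methoxyphenyl member and an acetoxy group in the acetoxy member. Everything else in the drawings is shared. Each reactant is a six-membered cyclic ester with one carbon-carbon double bond in the ring. Going round the ring: C1 is double-bonded to C6, C6 carries a methyl group and is joined to the methylene carbon C4, C4 is bound to the ring oxygen O8, O8 to the carbonyl carbon C7, C7 to the methylene carbon C2, and C2 closes back onto C1. Two bonds break, C2-C7 and C4-O8, and no bond forms between atoms that were unbonded. C2-C1 rises to a double bond, C6-C4 rises to a double bond, O8-C7 rises to a double bond, and C1-C6 drops to a single bond. The changed group sits on C1, an atom with no breaking bond of its own, and C1 is bonded directly to C2, one end of the breaking C2-C7. The products are carbon dioxide, built from C7, O8 and the carbonyl oxygen, and a diene whose four-carbon chain runs C2, C1, C6, C4, with the methyl group on C6 and the changed group on C1.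

The barriers are told at B3LYP-D3(BJ)/def2-SVP, in the gas phase, all of them; each structure is optimised at B3LYP-D3(BJ)/def2-SVP, and the harmonic frequencies are computed on it at the same level; a barrier means, for both members, the height above the reactant at its lowest located minimum; at 1.0 kcal/mol or less a gap counts as too close to call; to get the zero-point-corrected energy, the harmonic vibrations' zero-point energy is added to the electronic energy.

In electronic energy, the 2-methoxyphenyl member has a barrier of 37.8 kcal/mol and the acetoxy member one of 39.4 kcal/mol; between the two lies a gap of 1.6 kcal/mol, the 2-methoxyphenyl member being the lower.

For the 2-methoxyphenyl member the barrier in the zero-point-corrected energy is 35.6 kcal/mol, for the acetoxy member it is 36.9 kcal/mol; between the two lies a gap of 1.3 kcal/mol, the 2-methoxyphenyl member being the lower.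

The barriers move by -2.2 kcal/mol for the 2-methoxyphenyl member and by -2.5 kcal/mol for the acetoxy member between electronic energy and the zero-point-corrected energy; taken as the acetoxy member's barrier less the 2-methoxyphenyl member's, the gap is +1.6 kcal/mol in electronic energy and +1.3 kcal/mol in the zero-point-corrected energy, a move of 0.3 kcal/mol.

Taking the counted pairs of the class together, 387 pairs of 306 reactions, the median size of a barrier's move is 2.5 kcal/mol, that of a gap's move 0.1 kcal/mol; 0.4 kcal/mol or less holds for eight of ten gaps; 267 of the pairs have a gap that is called in electronic energy: in the zero-point-corrected energy the order is kept in 257 of these, turned round in none and too close to call in 10; this pair is one of those counted.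

As for a further pair of this class, what the gap is in electronic energy serves as the estimate in the zero-point-corrected energy, and 0.4 kcal/mol is what eight of ten keep within; the barriers themselves move at least twice as far: 2.5 kcal/mol in the median against 0.1 kcal/mol; the 0.4 kcal/mol comes from the spread of the gaps' moves and holds nothing of the error of the harmonic treatment.

Worked on this pair: a move of 0.3 kcal/mol, within the 0.4 kcal/mol that eight of ten keep; the pair's order holds: the 2-methoxyphenyl member has the lower barrier in electronic energy and in the zero-point-corrected energy.

How often such an estimate holds was counted on some computed cases of the class; for further cases it may hold less often.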